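Four bonds have to change in `N#C[C@H:7]1[C:2](=O)[CH:5]=[C:9]1C(F)(F)F>>N#C/[CH:7]=[C:9](/C(F)(F)F)[CH:5]=[C:2]=O`: C2-C7, C2-C5, C9-C7 and C5-C9. One of them, C2-C7, breaks. No new connection between atoms forms, and the other three change in order alone.

What is the starting structure? `N#C[C@H:7]1[C:2](=O)[CH:5]=[C:9]1C(F)(F)F` is a cyclobutenone: a ring of four carbon atoms, with C2, C5, C9 and C7 in that sequence around it. C2 carries the carbonyl oxygen, C5 carries a hydrogen, C9 carries the trifluoromethyl group, and C7 carries a hydrogen and the cyano group. C5 and C9 share the ring's carbon-carbon double bond, and C7 is the one stereocentre as drawn.

Which bond opens the ring? The ring bond C2-C7 joins the carbonyl carbon to the carbon that bears the cyano group. With that bond gone, the four carbons form a chain: C7, C9, C5, C2.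

What becomes of the remaining bonds? C5-C9 drops to a single bond. C9-C7 rises to a double bond, so the alkene now lies between the carbon with the trifluoromethyl group and the carbon with the cyano group. C2-C5 rises to a double bond, and C2 has double bonds to both C5 and its oxygen: a ketene.

What does the product look like? `N#C/[CH:7]=[C:9](\[CH:5]=[C:2]=O)C(F)(F)F` is an open-chain vinylketene. Its C9-C7 double bond is drawn with the cyano group and the trifluoromethyl group on opposite sides, which puts the cyano group on the same side as C5. C7 is no stereocentre any more: it has a hydrogen, the cyano group and its double bond to C9.

That is the entire change in connectivity: one ring bond lost and the double bonds moved along the chain. How high is the saddle point between these two structures?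

No structure was relaxed in a solvent: each number there rests on single points at the gas-phase geometries and is set against the gas phase; energies are electronic, at B3LYP-D3(BJ)/def2-SVP, the barrier counted from the minimum at the reactant end of the path; 0.5 kcal/mol or less counts as about the same. The calculation gives the ring opening a barrier of 21.4 kcal/mol in the gas phase.

Acetonitrile raises the barrier by 0.2 kcal/mol in the conductor-like model and raises it by 0.9 kcal/mol in SMD: the first counts as about the same as in the gas phase. Toluene raises the barrier by 0.2 kcal/mol in the conductor-like model and raises it by 0.7 kcal/mol in SMD: the first counts as about the same as in the gas phase. In the conductor-like model the barrier comes out about the same in acetonitrile and in toluene: 0.0 kcal/mol apart.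

By charge is meant the IAO charge. The labelled atoms are, as drawn, the ring carbons of the reactant: the carbonyl carbon C2, C5, C9 with the trifluoromethyl group and C7 with the cyano group; C2-C7 breaks, C2-C5 and C9-C7 rise to double bonds, and C5-C9 drops to a single bond. Signs aside, the labelled atoms bear 0.22 e more charge at the transition state than at the reactant end of the path. In every 100 steps computed alike whose labelled atoms bear over 0.10 e more charge, signs aside, at the transition state, acetonitrile in the conductor-like model lowers the barrier in 64, raises it in 16 and leaves it about the same in 20: this step belongs to the 20 with about the same barrier; in SMD acetonitrile raises this step's barrier.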